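`C[O:8][C:6](=O)/[N:3]=[N:1]/N`

Question: what does replacing the hydrogen on O8 by a methyl group do to the barrier of the shift of O8 from C6 to N1?

Begin with the structures as drawn. The methyl member is `C[O:8][C:6](=O)/[N:3]=[N:1]/N`, and it goes to `C[O:8][N:1](N)[N:3]=[C:6]=O`. The hydrogen member is `N/[N:1]=[N:3]/[C:6](=O)[OH:8]`, and it goes to `N[N:1]([N:3]=[C:6]=O)[OH:8]`. In each reactant C6 carries a carbonyl oxygen, O8 and N3, while N3 is doubly bonded to N1 and N1 bears an amino group. N1-O8 forms and O8-C6 breaks. The reacting atoms O8, C6, N3 and N1 form a ring of four atoms at the transition state. The varied group sits directly on O8, the atom that gives up one bond and takes on another. Nothing else in the two reactions differs.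

From the structures alone, a forecaster expected the bridging oxygen to carry some positive character while it is bonded to two centres at once. The forecaster reasoned that a group pushing electron density onto this oxygen should ease the migration, and it reasoned that a methyl group would do this better than a hydrogen. It thought the methyl group would also leave the oxygen more polarizable toward N1. The forecaster argued that the acidic hydrogen could lean toward the lone pair on N3 and stabilise the starting acid, and that this stabilisation would be given up on the way to the transition state. The forecaster expected the methyl group to meet nothing in its way in so compact an arrangement.

A word on conventions before any energy: barriers are counted from the minimum at the reactant end of the path; unless something else is named they are given in electronic energy, in the gas phase, at ωB97M-V/def2-TZVP//B3LYP-D3(BJ)/def2-SVP. As to which member: the blind forecast that the methyl member would have the lower barrier holds: the barrier in electronic energy above the minimum at the reactant end of the path at ωB97M-V/def2-TZVP//B3LYP-D3(BJ)/def2-SVP in the gas phase for the hydrogen member, 66.2 kcal/mol, is higher than that for the methyl member, 64.0 kcal/mol. In the calculation, the barrier in electronic energy above the minimum at the reactant end of the path at ωB97M-V/def2-TZVP//B3LYP-D3(BJ)/def2-SVP in the gas phase of the methyl member lies 2.2 kcal/mol below that of the hydrogen member. The blind forecast of 2.0 kcal/mol for the gap by which the methyl member would lie below the other, both barriers taken in electronic energy above the minimum at the reactant end of the path at ωB97M-V/def2-TZVP//B3LYP-D3(BJ)/def2-SVP in the gas phase, came out 0.2 kcal/mol too small, which counts as a hit.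

Next come the two transition states, and here by bond order is meant the Wiberg bond order in the IAO basis, at B3LYP-D3(BJ)/def2-SVP. For the forming bond N1-O8 and the breaking bond O8-C6, the two members are about the same in the N1-O8 distance, the O8-C6 distance, the share of its change in bond order that N1-O8 has made and the share of its change in bond order that O8-C6 has made, all at the transition state. On the position along the path, the transition state is late in both members. Where does the step end? The computed end points show that the reaction energy in electronic energy between the minima at the two ends of the path at ωB97M-V/def2-TZVP//B3LYP-D3(BJ)/def2-SVP in the gas phase for the hydrogen member, 51.2 kcal/mol, is higher than that for the methyl member, 49.9 kcal/mol.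

The geometry's own level comes at the close. There the methyl member has a 59.9 kcal/mol barrier in electronic energy above the minimum at the reactant end of the path at B3LYP-D3(BJ)/def2-SVP in the gas phase for the methyl member. The hydrogen member has a 64.0 kcal/mol barrier in electronic energy above the minimum at the reactant end of the path at B3LYP-D3(BJ)/def2-SVP in the gas phase for the hydrogen member.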